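Look at the drawing with me before anything else: `CO[B:4](OC)[CH2:7][C:6](C(F)(F)F)=[O:1]>>CO[B:4](OC)[O:1][C:6](C(F)(F)F)=[CH2:7]`. What sits on the reacting atoms? B4 carries two methoxy groups and is bound to C7, the methylene end. C7 is bound to C6, and C6 carries the carbonyl oxygen O1 and a trifluoromethyl group. Now make the one change you need to make: the other member is `CO[B:4]([CH2:7][C:6](=[O:1])c1cccc(C#N)c1)OC`, with a 3-cyanophenyl ring on C6 and everything else as it was.

What must happen in both? B4-O1 forms, B4-C7 breaks, C7-C6 rises to a double bond and C6-O1 drops to a single bond. So the varied group stands on C6, an atom that forms and breaks no bond of its own, yet C6 belongs to both bonds that change their order.

What would you expect from the structures alone? The forecaster reasoned that the ring would conjugate with the carbonyl and lend the reactant a stabilisation that the transition state could only partly keep. It expected the trifluoromethyl group to push the reactant up by withdrawal next to the carbonyl carbon. It reasoned that the fluorines would support the negative charge developing at the transition state. It concluded that the trifluoromethyl member would have the lower barrier, and it guessed a size for the gap.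

Energies are given in electronic energy at ωB97M-V/def2-TZVP//B3LYP-D3(BJ)/def2-SVP in the gas phase, unless something else is named, and a barrier is counted from the minimum at the reactant end of the path. For the two barriers, the blind forecast that the trifluoromethyl member would have the lower barrier does not hold: the barrier in electronic energy above the minimum at the reactant end of the path at ωB97M-V/def2-TZVP//B3LYP-D3(BJ)/def2-SVP in the gas phase for the trifluoromethyl member, 30.2 kcal/mol, is higher than that for the 3-cyanophenyl member, 27.7 kcal/mol. The blind forecast of 3.0 kcal/mol for the gap by which the trifluoromethyl member would lie below the other, both barriers taken in electronic energy above the minimum at the reactant end of the path at ωB97M-V/def2-TZVP//B3LYP-D3(BJ)/def2-SVP in the gas phase, came out 5.5 kcal/mol too large. The barrier in electronic energy above the minimum at the reactant end of the path at ωB97M-V/def2-TZVP//B3LYP-D3(BJ)/def2-SVP in the gas phase of the trifluoromethyl member lies 2.5 kcal/mol above that of the 3-cyanophenyl member.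

What do you find at the two transition states? By bond order is meant the Wiberg bond order in the IAO basis, at B3LYP-D3(BJ)/def2-SVP. The group stands on C6, the carbon that carries O1, and the next bond to ask about is B4-O1. In the calculation, B4-O1 has covered 59% of the way to its product bond order at the transition state of the 3-cyanophenyl member, and B4-O1 has covered 54% of the way to its product bond order at the transition state of the trifluoromethyl member.

And B4-C7, with the evenness of the whole change? The two members are about the same in the mean share of their change in bond order that the two forming and breaking bonds have made, the share of its change in bond order that B4-C7 has made and the synchronicity, all at the transition state. Where on the path do the saddle points stand? The transition state is central in both members. Where does each path end? The reaction energy in electronic energy between the minima at the two ends of the path at ωB97M-V/def2-TZVP//B3LYP-D3(BJ)/def2-SVP in the gas phase for the 3-cyanophenyl member, -8.8 kcal/mol, is higher than that for the trifluoromethyl member, -11.7 kcal/mol.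

Finally, you can set the geometry's own level beside all this: the calculation has a barrier for the 3-cyanophenyl member of 30.0 kcal/mol in electronic energy above the minimum at the reactant end of the path at B3LYP-D3(BJ)/def2-SVP in the gas phase. Next to it stands a barrier for the trifluoromethyl member of 31.3 kcal/mol in electronic energy above the minimum at the reactant end of the path at B3LYP-D3(BJ)/def2-SVP in the gas phase.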